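The forecaster thought at once of the trifluoroacetyl group and what it should do to the alkene beside it. What has to be known ahead of any such thought is what the drawing holds: `CC[C:6]([CH:5]=[CH2:2])=[CH2:7].C[C:3](C(=O)C(F)(F)F)=[CH2:8]>>CC[C:6]1=[CH:5][CH2:2][CH2:8][C@@:3](C)(C(=O)C(F)(F)F)[CH2:7]1`. The step drawn here, read from left to right, is a Diels-Alder reaction. Partner A is `[CH2:2]=[CH:5][C:6](=[CH2:7])CC`, which bears C2, C5, C6 and C7, and partner B is `[CH2:8]=[C:3](C)C(=O)C(F)(F)F`, which bears C3 and C8.

Read the drawing with care. In the product C2 is joined to C8 and C7 is joined to C3, so a ring of six carbons closes. C2-C8 forms and C7-C3 forms. C5-C6 rises to a double bond, while C2-C5, C6-C7 and C8-C3 each drop to a single bond. The ethyl group stands on C6. C3 bears a methyl group and the trifluoroacetyl group, and C8 is a methylene end. What cannot be read off the drawing is the distance between C2 and C8 at the saddle point, the distance between C7 and C3 there, or the height of that point.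

What would somebody with only the structures make of these questions? The forecaster reasoned that C3 would become a quaternary centre, so C7 should reach it late and from a distance. The forecaster expected the unsubstituted methylene end C8 to bond readily to C2. It expected C2-C8 to lead and to be clearly the shorter of the two forming bonds. A strongly exothermic step whose forming bonds stay long should have an early transition state. On the height of the climb, the forecaster argued that the pull of the trifluoroacetyl group should keep the barrier down. It reasoned that an ethyl group in a one-three relation to C3 would push the barrier somewhat above that of the best alternative placing.

Each of these claims needs its number, so start with the distances. The optimised transition state has a C2-C8 distance of 2.04 Å at the transition state. The forecast of 2.10 Å for C2-C8 came out 0.06 Å too long, which counts as a hit. The second forming bond comes with a C7-C3 distance of 2.64 Å. The forecast of 2.58 Å for C7-C3 came out 0.06 Å too short, which counts as a hit. What distances do these bonds reach in the end? The product end of the path has a C2-C8 distance of 1.54 Å at the product end of the path and a C7-C3 distance of 1.57 Å.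

A distance is still only a distance, and bonding needs a measure of its own. Bond orders are Wiberg bond orders in the IAO basis and charges are IAO charges, at B3LYP-D3(BJ)/def2-SVP. The two new bonds show a C2-C8 bond order of 0.47 at the transition state and a C7-C3 bond order of 0.19. And what of the bonds that were there from the start? Inside partner A the saddle point has a C2-C5 bond order of 1.45, a C5-C6 bond order of 1.31 and a C6-C7 bond order of 1.58. Inside partner B stands a C8-C3 bond order of 1.40. Measured against the whole path, C2-C8 has made 47% of its change in bond order, and C7-C3 has made 20% of its change in bond order. On average the two forming bonds stand at 34% of their change in bond order. The blind forecast that the transition state would be early holds: this is an early transition state. Is there any intermediate to reckon with on the way? Along the path the bonds change in one stage.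

Does charge pass between the two molecules on the way up? Partner A has given up 0.15 e of charge at the transition state, and partner B has taken up 0.15 e of charge at the transition state.

Energy comes next, and its terms have to be fixed first. Unless something else is named, an energy here is an electronic energy at ωB97M-V/def2-TZVP on geometries from B3LYP-D3(BJ)/def2-SVP in the gas phase and a barrier is counted from the separated molecules. The path computed for this step runs through the exo saddle point. Which pair of frontier orbitals stands at the narrower spacing? The gap from the HOMO of partner B to the LUMO of partner A at B3LYP-D3(BJ)/def2-SVP, 7.0 eV, is larger than the gap from the HOMO of partner A to the LUMO of partner B at B3LYP-D3(BJ)/def2-SVP, 3.9 eV. What does it cost to bring each partner into its shape at the saddle point? The electronic distortion energy of partner A at B3LYP-D3(BJ)/def2-SVP in the gas phase, 16.7 kcal/mol, is larger than that of partner B, 12.3 kcal/mol. What do the two distorted molecules give back to each other there? The pair shows an electronic interaction energy of -20.3 kcal/mol between the two distorted partners at the transition state at B3LYP-D3(BJ)/def2-SVP in the gas phase. And what does the whole step release once the ring has closed? Across the step comes a -45.6 kcal/mol reaction energy in electronic energy between the separate, relaxed molecules of the two sides at ωB97M-V/def2-TZVP//B3LYP-D3(BJ)/def2-SVP in the gas phase.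

That leaves the question of the climb itself. A first answer is an 8.6 kcal/mol barrier in electronic energy above the separated molecules at B3LYP-D3(BJ)/def2-SVP in the gas phase. Next comes a 16.8 kcal/mol barrier in electronic energy above the separated molecules at ωB97M-V/def2-TZVP//B3LYP-D3(BJ)/def2-SVP in the gas phase. The blind forecast of 19.5 kcal/mol for the barrier in electronic energy above the separated molecules at ωB97M-V/def2-TZVP//B3LYP-D3(BJ)/def2-SVP in the gas phase came out 2.7 kcal/mol too high.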